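The forecaster's eye goes to one atom in `FC(F)(F)[C:1]1=[C:3](Oc2ccccc2)[C@@H:7]2CC[C@H:5]1[C:4]2=[O:2]>>[O+:2]#[C-:4].FC(F)(F)[C:1]1=[CH:5]CC[CH:7]=[C:3]1Oc1ccccc1`: C4, the ketone carbon, which bridges C5 and C7 across a ring that also holds a double bond between C1 and C3. The step drawn here, read from left to right, is a cheletropic loss of carbon monoxide from a cyclic ketone to a diene.

The drawing says what has to change. C7-C4 and C5-C4 break, and C4 leaves with O2 as carbon monoxide. C7-C3 and C1-C5 rise to double bonds, C4-O2 rises to a triple bond, and C3-C1 drops to a single bond. The ring left behind carries the trifluoromethyl group on C1 and the phenoxy group on C3.

The forecaster reasoned that the opening of the cage, a very stable departing molecule and a new conjugated diene would drive the step hard. The forecaster expected a low barrier from this. It also expected an early transition state, because the driving force should be large and the bonds should need only moderate stretching before the cage gave way.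

The forecaster argued that the two bridge bonds should stretch unequally. It reasoned that the carbon of the departing carbon monoxide would take the electron pair and leave positive character on the ring. If C5-C4 stretched further, that charge should spread through C1 onto C3, where the phenoxy oxygen could stabilise it. If C7-C4 stretched further, the charge should sit on C7 and C1, where the trifluoromethyl group should hurt and the phenoxy group should do nothing. The forecaster concluded that C5-C4 would be the longer bond at the transition state, and that C7-C4 would stretch only slightly beyond a normal single bond.

Now to the computed path. The saddle point of this step carries a single imaginary frequency of 475i cm-1. Along the path the bonds change in one stage.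

The cage comes next, one bridge bond at a time. The optimised reactant has a C7-C4 distance of 1.55 Å at the reactant end of the path. The transition state has a C7-C4 distance of 2.15 Å at the transition state. For this bond, the forecast of 1.72 Å for C7-C4 is 0.43 Å shorter than the calculated value.

On the other side of the bridge, the reactant has a C5-C4 distance of 1.54 Å at the reactant end of the path. The transition state structure has a C5-C4 distance of 2.07 Å at the transition state. The forecast of 2.25 Å for C5-C4 is 0.18 Å longer than the calculated value. C7-C4 at the transition state, 2.15 Å, is longer than C5-C4, 2.07 Å.

Lengths give only part of the story of the bridge, and bond orders give the rest. The charges are IAO charges and the bond orders are of Wiberg's kind, in the IAO basis. Across the bridge, the bond order of C7-C4 at the transition state, 0.37, and that of C5-C4, 0.42, are about the same. Around the ring the saddle point has a bond order of 1.36 for C7-C3 at the transition state, a bond order of 1.35 for C1-C5 and a bond order of 1.31 for C3-C1. The departing unit has a bond order of 2.25 for C4-O2.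

Turning to the motion that carries the molecule over the saddle point, C7-C4 makes up 39% of the stretching of the two breaking bonds in the imaginary mode, while C5-C4 makes up 61% of the stretching of the two breaking bonds in the imaginary mode.

How far has each bridge bond come? C7-C4 has covered 59% of the way to its product bond order at the transition state, and C5-C4 has covered 55% of the way to its product bond order. The two breaking bonds have made 57% of their change in bond order on average. The blind forecast that the transition state would be early does not hold: the transition state is central.

That leaves the energies. Unless something else is named, an energy here is an electronic energy at B3LYP-D3(BJ)/def2-SVP in the gas phase, and a barrier is counted from the reactant at its lowest located minimum. Between the two ends of the step the calculation has a reaction energy in electronic energy between the separate, relaxed molecules of the two sides at B3LYP-D3(BJ)/def2-SVP in the gas phase that comes to 10.4 kcal/mol. In electronic energy at this level, the step is less favourable than the forecast of a large driving force implied.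

The climb to the saddle point appears in several forms. One treatment has a 32.7 kcal/mol barrier in electronic energy above the reactant at its lowest located minimum at B3LYP-D3(BJ)/6-31G(d)//B3LYP-D3(BJ)/def2-SVP in the gas phase. Another has a 34.0 kcal/mol barrier in electronic energy above the reactant at its lowest located minimum at M06-2X/6-311+G(d,p)//B3LYP-D3(BJ)/def2-SVP in the gas phase. A third has a 37.3 kcal/mol barrier in electronic energy above the reactant at its lowest located minimum at PBE0-D3(BJ)/def2-TZVP//B3LYP-D3(BJ)/def2-SVP in the gas phase. Finally comes a 34.0 kcal/mol barrier in electronic energy above the reactant at its lowest located minimum at B3LYP-D3(BJ)/def2-SVP in the gas phase. The blind forecast of 17.0 kcal/mol for the barrier in electronic energy above the reactant at its lowest located minimum at B3LYP-D3(BJ)/def2-SVP in the gas phase lies 17.0 kcal/mol under the calculated value.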